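`COC(OC)[CH2:7][CH2:8][S@:6](C)=[O:9]`

The bonds to be made and broken, H7-O9, H7-C7 and C8-S6, are read from the reaction as drawn: `COC(OC)[CH2:7][CH2:8][S@:6](C)=[O:9]>>COC(OC)[CH:7]=[CH2:8].C[S:6][OH:9]`. The step drawn here, read from left to right, is a sulfoxide syn elimination. The reactant, `COC([CH2:7][CH2:8][S@:6](C)=[O:9])OC`, is one open-chain molecule with two carbons, C7 and C8, linking two functional ends. At one end stands a dimethoxymethyl group, a carbon that bears two methoxy groups and one hydrogen. At the other end stands the sulfoxide sulfur S6, drawn as a stereocentre, which carries a methyl group, the oxygen O9 and the methylene carbon C8. C8 is bonded to S6 and C7 and bears two hydrogens. C7 is bonded to C8 and to the carbon of the dimethoxymethyl group, and it also bears two hydrogens, one of which is the named H7. The reacting atoms therefore form an unbranched sequence in the drawn reactant: H7 on C7, C7 on C8, C8 on S6, and O9 on S6. H7 and O9 stand at the two ends of this sequence, and the H7-O9 bond forms between them. H7-C7 breaks, and C8-S6 breaks, which divides the reactant into two molecules. In `[CH2:8]=[CH:7]C(OC)OC`, C7-C8 has risen to a double bond: C7 bears one hydrogen and the dimethoxymethyl group, and C8 is a terminal methylene. In `C[S:6][OH:9]`, S6-O9 has dropped to a single bond: S6 keeps its methyl group and O9, is no longer drawn as a stereocentre, and O9 bears the former H7. The two methoxy groups and the methyl group on sulfur stay as drawn, and none of their bonds stands among those that change. B3LYP-D3(BJ)/def2-SVP, gas phase, for energies, geometries and harmonic frequencies alike; in this class one molecule passes through the saddle point, and both barriers count from the reactant at its lowest located minimum. Added here is the change in zero-point energy, the energy that a molecule's vibrations keep even at absolute zero. A correction of -3.9 kcal/mol leads from 22.4 kcal/mol in electronic energy to 18.5 kcal/mol with zero-point energy. Over 66 counted reactions of the class: a median of -4.0 kcal/mol, -4.3 kcal/mol to -3.6 kcal/mol for four in five. Among these reactions a correction of -4.0 kcal/mol brought the electronic barrier to the one with zero-point energy, within a margin of 0.4 kcal/mol, in at least four cases in five. What the median correction gives here, 18.4 kcal/mol, misses the computed 18.5 kcal/mol by 0.1 kcal/mol: inside the margin. On the same geometries the more reliable ωB97M-V/def2-TZVP gives this step an electronic barrier of 34.5 kcal/mol.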